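The structure `Cl[C:1]#[N+:2][N-:3]c1ccccc1` is a linear chain of three heavy atoms, C1, N2 and N3, with a chlorine on C1 and a phenyl group on N3. As drawn, N2 bears the positive formal charge and N3 the negative one, while C1 is joined to N2 by a triple bond. Its partner `CC(C)[C:7]#[CH:5]` has a triple bond between C7 and C5: C7 carries an isopropyl group and C5 carries a hydrogen. The two ends of the chain can meet the two ends of the triple bond in two ways, and each way closes a five-membered ring holding C1, N2, N3, C5 and C7. On the path named substituted carbon at carbon, drawn as `Cl[C:1]#[N+:2][N-:3]c1ccccc1.CC(C)[C:7]#[CH:5]>>CC(C)[c:7]1[c:1](Cl)[n:2][n:3](-c2ccccc2)[cH:5]1`, C1-C7 and N3-C5 form, and the product is `CC(C)c1cn(-c2ccccc2)nc1Cl`. On the path named substituted carbon at nitrogen, drawn as `Cl[C:1]#[N+:2][N-:3]c1ccccc1.CC(C)[C:7]#[CH:5]>>CC(C)[c:7]1[n:3](-c2ccccc2)[n:2][c:1](Cl)[cH:5]1`, C1-C5 and N3-C7 form, and the product is `CC(C)c1cc(Cl)nn1-c1ccccc1`. In the first product the isopropyl group stands next to the chlorine-bearing carbon, and in the second it stands next to the phenyl-bearing nitrogen.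

The forecaster reasoned that the filled frontier orbital of the dipole would have its larger coefficient on C1. It reasoned that the isopropyl group would push density toward C7 and that the empty orbital of the alkyne would have its larger coefficient on C5, but this polarity is probably mistaken, since an alkyl group usually pushes π density toward the far carbon, here C5. On the forecaster's premises, the best orbital match would then be C1 with C5, leaving N3 to bond with C7. The forecaster thought that the chloro group would sit close to the forming bond at C1 and that the flat phenyl group on N3 could rotate out of the way of the isopropyl group. The forecaster expected that the substituted carbon at nitrogen path would have the lower barrier. The forecaster thought that the polarization of the alkyne would be weak. The forecaster guessed a figure as well for the gap between the two barriers.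

Unless something else is named, barriers are counted from the separated molecules and given in electronic energy, in the gas phase, at ωB97M-V/def2-TZVP//B3LYP-D3(BJ)/def2-SVP. Now the order of the two barriers. The blind forecast that the substituted carbon at nitrogen path would have the lower barrier holds: the barrier in electronic energy above the separated molecules at ωB97M-V/def2-TZVP//B3LYP-D3(BJ)/def2-SVP in the gas phase on the substituted carbon at carbon path, 5.2 kcal/mol, is higher than that on the substituted carbon at nitrogen path, 4.1 kcal/mol. The size of the gap comes next. The blind forecast of 2.0 kcal/mol for the gap by which the substituted carbon at nitrogen path would lie below the other, both barriers taken in electronic energy above the separated molecules at ωB97M-V/def2-TZVP//B3LYP-D3(BJ)/def2-SVP in the gas phase, came out 0.9 kcal/mol too large, which counts as a hit.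

Each barrier belongs to a transition state in which the reacting atoms form a ring of five atoms. The optimised structure on the first path has C1-C7 at 2.37 Å and N3-C5 at 2.52 Å at the transition state of the substituted carbon at carbon path. Its counterpart on the second path has C1-C5 at 2.34 Å and N3-C7 at 2.67 Å at the transition state of the substituted carbon at nitrogen path. The bond orders are of Wiberg's kind, in the IAO basis and the charges are IAO charges, at B3LYP-D3(BJ)/def2-SVP. For the first of these structures, at the transition state of the substituted carbon at carbon path, C1-C7 and N3-C5 are about equally far along. Taking both saddle points along their reaction paths, the transition state is early in both paths.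

With both structures in hand, the verdict on the fork can be stated. The substituted carbon at nitrogen path is favoured over the substituted carbon at carbon path, of the paths computed. In the calculation, the barrier in electronic energy above the separated molecules at ωB97M-V/def2-TZVP//B3LYP-D3(BJ)/def2-SVP in the gas phase of the substituted carbon at nitrogen path lies 1.1 kcal/mol below that of the substituted carbon at carbon path.

The charges at the two saddle points can now be set side by side, atom by atom, beginning with the two ends of the chain. At the phenyl-bearing end, the charge on N3 at the transition state of the substituted carbon at carbon path, -0.16 e, is more positive than that at the transition state of the substituted carbon at nitrogen path, -0.19 e. At the chlorine-bearing end, the charge on C1 at the transition state of the substituted carbon at carbon path, -0.07 e, and that at the transition state of the substituted carbon at nitrogen path, -0.05 e, are about the same. The two carbons of the triple bond remain to be compared. The saddle point of the substituted carbon at carbon path carries C5 with a charge of -0.22 e at the transition state of the substituted carbon at carbon path and C7 with a charge of -0.03 e. That of the substituted carbon at nitrogen path carries C5 with a charge of -0.24 e at the transition state of the substituted carbon at nitrogen path and C7 with a charge of -0.01 e.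

From the transition states the two paths run on to their ring products. The reaction energy in electronic energy between the separate, relaxed molecules of the two sides at ωB97M-V/def2-TZVP//B3LYP-D3(BJ)/def2-SVP in the gas phase on the substituted carbon at carbon path, -116.4 kcal/mol, and that on the substituted carbon at nitrogen path, -115.6 kcal/mol, are about the same. For the same two transition states, the barrier in electronic energy above the separated molecules at B3LYP-D3(BJ)/def2-SVP in the gas phase on the substituted carbon at carbon path, 1.1 kcal/mol, is higher than that on the substituted carbon at nitrogen path, -0.3 kcal/mol.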